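`[CH:8]#[CH:9].CC[S:6][OH:1]`

The sulfur atom S6 of the sulfenic acid `CC[S:6][OH:1]` carries an ethyl group and O1, and O1 carries the hydrogen H1. In the alkyne `[CH:8]#[CH:9]`, C8 and C9 each carry one hydrogen atom and no other group. The reaction as drawn is `[CH:8]#[CH:9].CC[S:6][OH:1]>>CC[S@:6]([CH:9]=[CH2:8])=[O:1]`. The step drawn here, read from left to right, is a syn addition of a sulfenic acid to an alkyne over five centres, giving the vinyl sulfoxide. Reading the two sides against each other, H1 leaves O1 and ends on C8, while S6 gains a bond to C9. So C8-H1 forms, C9-S6 forms and O1-H1 breaks, and C8-C9, drawn triple in the alkyne, drops to a double bond in the product, while S6-O1 rises from a single to a double bond. The ethyl group stays on S6, and the two hydrogen atoms of the alkyne stay on their carbon atoms.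

The saddle point of this step and the minima on both sides were optimised at B3LYP-D3(BJ)/def2-SVP; every other level is a single point on those geometries. How high is the barrier for this step? How far does that number differ from level to level? And what energy separates the two sides? What follows is electronic energy at B3LYP-D3(BJ)/def2-SVP in the gas phase, with each barrier counted from the separated molecules, wherever nothing else is named.

Changing the basis set alone is the first case: going from B3LYP-D3(BJ)/def2-SVP to B3LYP-D3(BJ)/6-31G(d)//B3LYP-D3(BJ)/def2-SVP, in electronic energy in the gas phase, moves the barrier, counted from the separated molecules, by 0.1 kcal/mol: the two values count as about the same. The second case changes both the functional and the basis set: going from B3LYP-D3(BJ)/def2-SVP to ωB97X-D/def2-TZVP//B3LYP-D3(BJ)/def2-SVP, in electronic energy in the gas phase, raises the barrier, counted from the separated molecules, by 5.2 kcal/mol. For the height of the saddle point itself, level after level on the same structures (the saddle point and the minima on both sides, from B3LYP-D3(BJ)/def2-SVP), the barrier in electronic energy above the separated molecules in the gas phase reads 7.7 kcal/mol at B3LYP-D3(BJ)/def2-SVP, 7.6 kcal/mol at B3LYP-D3(BJ)/6-31G(d) and 12.9 kcal/mol at ωB97X-D/def2-TZVP.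

The last question concerns the two ends of the step, the alkyne and the sulfenic acid on one side and the vinyl sulfoxide on the other. The calculation gives a -28.8 kcal/mol reaction energy in electronic energy between the separate, relaxed molecules of the two sides at B3LYP-D3(BJ)/def2-SVP in the gas phase. Next comes a -34.8 kcal/mol reaction energy in electronic energy between the separate, relaxed molecules of the two sides at B3LYP-D3(BJ)/6-31G(d)//B3LYP-D3(BJ)/def2-SVP in the gas phase. The third value is a -34.9 kcal/mol reaction energy in electronic energy between the separate, relaxed molecules of the two sides at ωB97X-D/def2-TZVP//B3LYP-D3(BJ)/def2-SVP in the gas phase.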